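Which of the two partners pays to reach the transition state? Start from the step as drawn: `N#CC[C:3]#[N+:6][S-:9].C[C:8](C)=[N:2]C(F)(F)F>>C[C:8]1(C)[S:9][N:6]=[C:3](CC#N)[N:2]1C(F)(F)F`. The step drawn here, read from left to right, is a 1,3-dipolar cycloaddition of a nitrile sulfide to an imine. For these notes, partner A is `N#CC[C:3]#[N+:6][S-:9]`, which bears C3, N6 and S9, and partner B is `C[C:8](C)=[N:2]C(F)(F)F`, which bears N2 and C8.

Read the structures before touching any numbers. In partner A, C3 carries a methylene group that bears a cyano group, and C3 is triple-bonded to N6. N6 has a formal positive charge and S9, at the other end of the chain, a formal negative one. In partner B, C8 carries two methyl groups and N2 carries the trifluoromethyl group. Two bonds form, C3-N2 and S9-C8. The product holds a five-membered ring and has no formal charges. C3-N6 is drawn triple on the left and double on the right, and N2-C8 drops to a single bond.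

That leaves a list of open questions. How long are the two new contacts at the saddle point? How far has each one come? Does charge pass between the partners? And what does each partner spend on its change of shape?

Geometry comes up now. The optimised saddle point has a single imaginary frequency of 303i cm-1 and 2.07 Å for C3-N2 and 2.70 Å for S9-C8 at the transition state. The finished ring has C3-N2 measuring 1.42 Å at the product end of the path and S9-C8 measuring 1.88 Å.

For progress, a note on definitions: bond orders are Wiberg bond orders in the IAO basis and charges are IAO charges, at B3LYP-D3(BJ)/def2-SVP. How far has each new bond come? C3-N2 stands at 29% of its change in bond order at the transition state, and S9-C8 stands at 30% of its change in bond order. At the transition state, S9-C8 and C3-N2 are about equally far along. The two drawn multiple bonds stand at a bond order of 2.21 for C3-N6 at the transition state and a bond order of 1.52 for N2-C8. Where does that place the saddle point between the two ends? This is an early transition state. Do the bonds change in one go or in pieces? Along the path the bonds change in one stage.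

Next, the electrons. Two orbital pairings are on offer, and the gap from the HOMO of partner B to the LUMO of partner A at B3LYP-D3(BJ)/def2-SVP, 6.6 eV, is larger than the gap from the HOMO of partner A to the LUMO of partner B at B3LYP-D3(BJ)/def2-SVP, 5.1 eV. Does charge actually cross over? The calculation has a net charge of 0.01 e on partner A at the transition state and a net charge of -0.01 e on partner B at the transition state. Atom by atom, S9 carries -0.12 e on S9 at the reactant end of the path, then -0.03 e on S9 at the transition state.

Now back to the opening question, and for that I need energies. The level is PBE0-D3(BJ)/def2-SVP//B3LYP-D3(BJ)/def2-SVP in the gas phase and the energies are given in electronic energy, unless something else is named; a barrier is counted from the separated molecules. The electronic distortion energy of partner A at B3LYP-D3(BJ)/def2-SVP in the gas phase, 16.1 kcal/mol, is larger than that of partner B, 5.2 kcal/mol. Against that cost stands an electronic interaction energy of -24.2 kcal/mol between the two distorted partners at the transition state at B3LYP-D3(BJ)/def2-SVP in the gas phase.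

How high is the barrier? The calculation gives a -3.5 kcal/mol barrier in electronic energy above the separated molecules at PBE0-D3(BJ)/def2-SVP//B3LYP-D3(BJ)/def2-SVP in the gas phase. The bound pair, as the second starting point, comes with a 9.2 kcal/mol barrier in electronic energy above the complex of the two partners at PBE0-D3(BJ)/def2-SVP//B3LYP-D3(BJ)/def2-SVP in the gas phase. The depth of the complex is no sharp number here: in a double-zeta basis close partners borrow each other's basis functions, and that lowers both the complex and the transition state by a few kcal/mol against the separated molecules. The minus sign means that the saddle point lies below the separated molecules, which first bind to a complex 12.7 kcal/mol below them.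

Where does the step end? The ring closes with a reaction energy in electronic energy between the separate, relaxed molecules of the two sides at PBE0-D3(BJ)/def2-SVP//B3LYP-D3(BJ)/def2-SVP in the gas phase that comes to -51.6 kcal/mol.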